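Notes to self on the cyclopropane opening `C[C@@H]1[C@H:1]([C:9]#[N:6])[C@@H:7]1[CH3:8]>>C[C@H]([CH:1]=[C:9]=[NH:6])[CH:7]=[CH2:8]`. The forecaster could see the two drawn structures, the list of bonds that change, and the level and medium that were asked for. It could not see a single energy, length or bond order from the calculation.

What the drawing says. The reactant `[CH3:8][C@@H:7]1[C@H](C)[C@@H:1]1[C:9]#[N:6]` is a three-membered ring that carries a cyano group on C1 and a methyl group, C8, on C7. The third ring carbon holds another methyl group and takes no part. H8 leaves the methyl carbon, so C8-H8 breaks. It ends up on the nitrile nitrogen, so N6-H8 forms. The ring bond C7-C1 breaks. In the product `[CH2:8]=[CH:7][C@H](C)[CH:1]=[C:9]=[NH:6]`, C7-C8 rises to a double bond, C1-C9 rises to a double bond, and C9-N6 drops to a double bond. The six atoms H8, C8, C7, C1, C9 and N6 close a ring at the transition state.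

The forecast. The forecaster reasoned that opening the small ring would push the reaction along. It argued that the nitrile should be a reluctant place to put a hydrogen, since it would have to give up a strong triple bond. The forecaster held that the cumulated product would sit rather high in energy. On the barrier it expected a value clearly above that of the analogous shift onto a vinyl group. For the geometry the forecaster pictured the hydrogen roughly midway in its transfer, and it expected the bond from the methyl carbon to be stretched beyond its normal length. The ring bond was expected to be strongly elongated but still short of severed. The forecaster assumed that the reaction would be near thermoneutral or mildly uphill, and it concluded that the transition state should be central.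

The calculation. On the course of the reaction, the path runs in one stage. The reactant starts with a C8-H8 distance of 1.10 Å at the reactant end of the path and a C7-C1 distance of 1.53 Å. The calculation gives a saddle point with N6-H8 at 1.27 Å and C8-H8 at 1.49 Å and C7-C1 at 2.11 Å at the transition state. One convention before I go on: bond orders are Wiberg bond orders in the IAO basis and charges are IAO charges, at B3LYP-D3(BJ)/def2-SVP. The calculation gives N6-H8 with a bond order of 0.49 at the transition state, C8-H8 with a bond order of 0.38 and C7-C1 with a bond order of 0.32. Across these, on average the three forming and breaking bonds stand at 61% of their change in bond order. The calculation also gives a synchronicity of 0.96 at the transition state.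

Now the energies, and the convention for them: energies are given in electronic energy at ωB97M-V/def2-TZVP//B3LYP-D3(BJ)/def2-SVP in the gas phase, unless something else is named, and a barrier is counted from the minimum at the reactant end of the path. From the calculation comes a 54.7 kcal/mol barrier in electronic energy above the minimum at the reactant end of the path at ωB97M-V/def2-TZVP//B3LYP-D3(BJ)/def2-SVP in the gas phase. For the whole step the calculation gives a reaction energy of 24.8 kcal/mol in electronic energy between the minima at the two ends of the path at ωB97M-V/def2-TZVP//B3LYP-D3(BJ)/def2-SVP in the gas phase. At this level the step is further uphill than the forecaster's guess of near thermoneutral or mildly uphill. For a check across functionals, the same saddle point gives a barrier in electronic energy above the minimum at the reactant end of the path in the gas phase of 48.3 kcal/mol at B3LYP-D3(BJ)/def2-SVP, 55.5 kcal/mol at M06-2X/def2-TZVP and 54.7 kcal/mol at ωB97M-V/def2-TZVP.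

Verdicts, one guess at a time. On the bond from the methyl carbon to the hydrogen: the blind forecast of 1.38 Å for C8-H8 at the transition state came out 0.11 Å too short, which counts as a hit. On the ring bond: the forecast of 2.15 Å for C7-C1 came out 0.04 Å too long, which counts as a hit. On where the saddle point lies along the path: the blind forecast that the transition state would be central does not hold: the saddle point is late. On the height of the climb: the blind forecast of 43.0 kcal/mol for the barrier in electronic energy above the minimum at the reactant end of the path at ωB97M-V/def2-TZVP//B3LYP-D3(BJ)/def2-SVP in the gas phase came out 11.7 kcal/mol too low.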